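The question is which bonds change in the step `CC(C)[C:5]1=[CH:3][C:9](=[O:1])[C:2](=[O:10])[O:6]1>>CC(C)[C:5]([CH:3]=[C:9]=[O:1])=[O:6].[C-:2]#[O+:10]`, and what barrier the calculation gives for it.

In `CC(C)[C:5]1=[CH:3][C:9](=[O:1])[C:2](=[O:10])[O:6]1` an isopropyl group sits on C5, and C5 is also bonded to the ring oxygen O6 and joined by a double bond to C3. C3 bears one hydrogen and links C5 to C9. C9 carries O1 as a carbonyl oxygen, and its neighbour C2 carries O10 in the same way. C2 is the ring atom between C9 and O6. The molecule is a five-membered ring of four carbons and one oxygen, with two adjacent carbonyl groups and one ring double bond. The step drawn here, read from left to right, is a loss of carbon monoxide from a furan-2,3-dione to an alpha-oxoketene.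

Two single bonds break, O6-C2 and C2-C9, and both end at C2. No new bond forms between atoms that are unbonded in the reactant. C2 keeps O10 alone as its partner and departs as `[C-:2]#[O+:10]`, where C2-O10 is drawn as a triple bond, with a negative formal charge on C2 and a positive one on O10. The ring is gone, and the other product is the open chain `CC(C)[C:5](=[O:6])[CH:3]=[C:9]=[O:1]`. O6, bonded to two atoms in the reactant, now has C5 as its sole partner: O6-C5 rises to a double bond, and C5 becomes a ketone carbon that bears the isopropyl group. C9-C3 rises to a double bond, which leaves C9 as the ketene carbon, doubly bonded to both C3 and O1. C3-C5 drops to a single bond, and C3 keeps its hydrogen.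

Both barriers are electronic energies in the gas phase, counted from the reactant at its lowest located minimum, on geometries from B3LYP-D3(BJ)/def2-SVP. At M06-2X/def2-TZVP this step's barrier is 29.8 kcal/mol, at ωB97M-V/def2-TZVP 28.9 kcal/mol: a move by -0.9 kcal/mol. Its class, 219 steps computed alike, has a median of -1.0 kcal/mol for that change, with eight of ten from -1.5 kcal/mol to -0.4 kcal/mol: this step lies inside that span. In eight of ten or more of these steps the class's median, added to the barrier at M06-2X/def2-TZVP, gave the barrier at ωB97M-V/def2-TZVP to within 0.6 kcal/mol: on a next step of the class computed alike allow for that much. For this step the sum is 28.8 kcal/mol and the barrier at ωB97M-V/def2-TZVP 28.9 kcal/mol: 0.1 kcal/mol apart, within the allowance.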